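The forecaster could see the structures, the bonds that change, the level and the medium, and it could see no number of the calculation. The step as drawn runs `CS[C:3]1=[CH:11][C@@H:1]2[O:2][C:6](=O)[C@@:7]1(C(F)(F)F)[CH:4]=[CH:8]2>>O=[C:6]=[O:2].CS[c:3]1[c:7](C(F)(F)F)[cH:4][cH:8][cH:1][cH:11]1`.

The step drawn here, read from left to right, is a retro-Diels-Alder loss of carbon dioxide from the bicyclic adduct of a 2-pyrone and an alkyne.

What does the drawing hold? The reactant contains a six-membered carbon ring. A bridge of O2 and C6 spans that ring from C1 to C7, and C6 carries the carbonyl oxygen. C3 and C11 share a double bond, and C4 and C8 share another. C7 carries the trifluoromethyl group, and C3 carries a methylthio group on the neighbouring ring position. Two bonds break, C7-C6 and C1-O2. On the right of the reaction, C6 and O2 stand in carbon dioxide and the carbon ring is a benzene ring.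

Which breaking bond should stretch the more? The forecaster reasoned that C1-O2 was the weaker of the two. It argued that the oxygen would be a good leaving partner. It reasoned that positive character on C1 would be spread over the neighbouring vinyl carbons. The forecaster argued that the trifluoromethyl group would disfavour cationic character at C7 and keep C7-C6 tighter. The methylthio group should help the C1 side loosen slightly. The forecaster concluded that C1-O2 should be clearly longer than C7-C6 at the transition state.

Where should the saddle point lie on the path? The forecaster judged that the strong energy release from forming the benzene ring and carbon dioxide should keep the transition state from being late. It reasoned that the two bonds would have to stretch before the ring paid anything back, and that this should keep the transition state from being very early. The forecaster concluded that it would be central.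

How high should the barrier be? The forecaster expected a value in the range of lactone decarboxylations. The trifluoromethyl group should raise it a little, and the methylthio group should lower it slightly.

Now the calculation, beginning with the carbon-carbon bond of the bridge. The optimised reactant has C7-C6 measuring 1.57 Å at the reactant end of the path, and the saddle point has C7-C6 measuring 1.77 Å at the transition state. The forecast of 1.95 Å for C7-C6 was 0.18 Å too long.

The carbon-oxygen bond of the bridge is the second length to settle. In the calculation the reactant has C1-O2 measuring 1.47 Å at the reactant end of the path, and the saddle point has C1-O2 measuring 1.93 Å at the transition state. The forecast of 2.15 Å for C1-O2 was 0.22 Å too long.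

What do the bond orders add at that point? The charges are IAO charges and the bond orders are of Wiberg's kind, in the IAO basis, at B3LYP-D3(BJ)/def2-SVP. The bond order of C1-O2 at the transition state, 0.43, is smaller than that of C7-C6, 0.64. Within the carbon ring, the saddle point carries a C4-C8 bond order of 1.75 at the transition state and a C3-C11 bond order of 1.59. Around C7 stand a C7-C4 bond order of 1.07 and a C7-C3 bond order of 1.06, and around C1 stand a C8-C1 bond order of 1.14 and a C1-C11 bond order of 1.21. In the departing fragment there is an O2-C6 bond order of 1.41.

How far has each breaking bond come? C7-C6 has made 27% of its change in bond order, and C1-O2 has made 51% of its change in bond order. The two breaking bonds have made 39% of their change in bond order on average. As to the place of the saddle point on the path, the blind forecast that the transition state would be central does not hold: the saddle point is early. Along the path the bonds change in one stage, and the computed structure has a synchronicity of 0.69 at the transition state.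

That leaves the energies. Unless something else is named, an energy here is an electronic energy at ωB97M-V/def2-TZVP on geometries from B3LYP-D3(BJ)/def2-SVP in the gas phase, and a barrier is counted from the reactant at its lowest located minimum. For the whole step the calculation gives a -44.0 kcal/mol reaction energy in electronic energy between the separate, relaxed molecules of the two sides at ωB97M-V/def2-TZVP//B3LYP-D3(BJ)/def2-SVP in the gas phase. The climb to the saddle point comes out as an 18.7 kcal/mol barrier in electronic energy above the reactant at its lowest located minimum at ωB97M-V/def2-TZVP//B3LYP-D3(BJ)/def2-SVP in the gas phase. The blind forecast of 29.0 kcal/mol for the barrier in electronic energy above the reactant at its lowest located minimum at ωB97M-V/def2-TZVP//B3LYP-D3(BJ)/def2-SVP in the gas phase was 10.3 kcal/mol too high.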